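Here is the structure on the board: `N#Cc1cc[c:3]([C:6]([N:2]([CH2:4]c2ccc(F)cc2)[CH:7]2CC2)=[O:5])[cH:1]c1`. We start at the cyano group, walk across its ring by way of C1 to C3, and step out along C3-C6 to the carbonyl carbon C6, which holds O5. From C6 we reach N2, which carries the fluorobenzyl group through C4 and the cyclopropyl ring through C7. The moving part is C6-N2. The step is a turn about the bond from carbon to nitrogen of a tertiary amide.

The forecaster had the drawing, the kind of step and a note on the starting form, and no number. It reasoned that the lone pair on N2 fed into the carbonyl, that C6-N2 held partial double-bond character, and that the saddle point had to break that overlap, and it took an ordinary small amide in the gas phase as its yardstick, with no polar surroundings to help the charge-separated ground state. It judged that the aryl group on C6 competed weakly for the carbonyl and that the sizeable groups on N2 strained the planar ground state, both pulling the barrier below that yardstick, while the para cyano group made C6 more demanding and won a little back. The cyclopropyl on N2, a slightly poorer donor with a somewhat more pyramidal preference, helped the twist a little. For the rotamers it thought that the branched cyclopropyl by O5, with its single hydrogen tucked in the carbonyl plane, and the flexible benzyl group stacking against the aryl ring left the end slightly below the start. At the saddle point it pictured N2 pyramidalising and C6-N2 stretching as the overlap was lost.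

The origin of the energies and structures is a neural network potential named OrbMol v2. Now we put the calculated path on the board and read the ends first. In the form it leaves C4 stands on the side of O5, and in the form it reaches C7 does. C6-N2 runs from 1.37 Å through 1.44 Å in the transition structure to 1.38 Å, and the guess of 1.44 Å for the axis at the saddle point met the computed value. We keep walking outward from there. The angle sum at N2 is 359° in the form it leaves, about 340° at the saddle point and 353° in the form it reaches. The torsion angle O5-C6-N2-C4 reads 63° at the transition state, against about -10° in the form it leaves and about 150° in the form it reaches. In the form it leaves the torsion angle O5-C6-N2-C7 is about 180°, at the saddle point -67°, in the form it reaches about 0°. We sketch the top of the path from these angles. At the saddle point C4 and C7 straddle the carbonyl plane and lean toward O5. Then we write down the rest of the carbonyl end. At the transition state C6-O5 is 1.21 Å; it is 1.22 Å in the form it leaves and 1.22 Å in the form it reaches. C6-C3 is 1.50 Å at all three points. We look last at the aryl ring on the far side of C6. A turn about C3-C6 comes with the motion. The tilt about C3-C6, counted from flat, is about 55° in the form it leaves, about 5° in the transition structure and about 45° in the form it reaches.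

OrbMol v2 was fitted to ωB97M-V in def2-TZVPD. With the geometry on the board, we open the energy column. Barriers start from the first minimum, in gas-phase electronic energy, save where noted. We write down a 14.1 kcal/mol barrier in electronic energy for the step. The path was traced from a single starting conformer. The guess for the barrier in electronic energy, 14.0 kcal/mol, was 0.1 kcal/mol too low. Beside that verdict we write 12.2 kcal/mol in electronic energy for the reverse step and a barrier of 14.6 kcal/mol in free energy (298 K, one atmosphere, low modes treated after Grimme). Counted from the start, the final form is 1.9 kcal/mol higher in electronic energy, and the guess of -0.5 kcal/mol for the end minus the start in electronic energy lay 2.4 kcal/mol too low. The free energy of the step at 298 K comes to 1.6 kcal/mol. Only one of the two ways over the top was computed.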